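Read from left to right, the drawing `C1CC1[N+:7](=[CH2:5])[O-:4].O=C1OC[CH:2]=[CH:6]1>>O=C1OC[C@H:2]2[CH2:5][N:7](C3CC3)[O:4][C@@H:6]12` puts a cyclopropyl group on the nitrogen of one partner and a lactone carbonyl beside the alkene of the other. As drawn, from left to right, this step is a 1,3-dipolar cycloaddition of a nitrone to an alkene.

In `C1CC1[N+:7](=[CH2:5])[O-:4]`, N7 carries a formal positive charge and three substituents: the cyclopropyl group, O4 by a single bond and C5 by a double bond. O4 bears the formal negative charge, and C5 is a methylene end with two hydrogens. The cyclopropyl group stands on the middle atom of the unit C5, N7, O4, and the two ends of that unit carry no carbon group.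

In `O=C1OC[CH:2]=[CH:6]1`, a five-membered ring holds the carbonyl carbon, the ring oxygen, a methylene carbon and the alkene carbons C2 and C6. C6 is bonded directly to the carbonyl carbon. C2 is bonded to the ring methylene, which carries the ring oxygen. Each alkene carbon bears one hydrogen.

Two bonds form: C5-C2 joins the methylene end of the nitrone to the alkene carbon beside the ring methylene, and O4-C6 joins the nitrone oxygen to the alkene carbon beside the carbonyl. C5-N7 drops to a single bond, and C2-C6 drops to a single bond.

The product `O=C1OC[C@H:2]2[CH2:5][N:7](C3CC3)[O:4][C@@H:6]12` has a new five-membered ring of C2, C5, N7, O4 and C6, which shares C2 and C6 with the lactone. N7 still bears the cyclopropyl group, and both N7 and O4 carry no formal charge.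

At the saddle point the reacting atoms form a ring of five atoms, and the transition state is exo.

Geometries from B3LYP-D3(BJ)/def2-SVP; on them electronic energies in the gas phase, barriers from the separated molecules. The barrier of this step: 14.9 kcal/mol at M06-2X/def2-TZVP; 13.8 kcal/mol at ωB97M-V/def2-TZVP; the move, -1.1 kcal/mol. In its class, 299 steps computed alike, the same change comes to -0.7 kcal/mol in the median and to between -1.3 kcal/mol and -0.2 kcal/mol in eight of ten: this step lies inside that span. What to allow for on a next step of this class computed alike: 0.6 kcal/mol around the barrier at M06-2X/def2-TZVP with the class's median added, as in eight of ten or more of these steps. Held against this step: the sum, 14.2 kcal/mol, lies 0.4 kcal/mol from the barrier at ωB97M-V/def2-TZVP, 13.8 kcal/mol: inside the allowance.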